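`[BH3-:9][NH3+:5].Fc1ccccc1C[CH:1]=[O:7]`

Start with the drawing. B9 carries three hydrogens, H9 among them, and a formal minus charge. It is bonded to N5, which also carries three hydrogens, H5 among them, and a formal plus charge. C1 is an aldehyde carbon: it has a double bond to O7, one hydrogen, and a methylene group leading to a benzene ring with fluorine ortho to that methylene.

The step as drawn: `[BH3-:9][NH3+:5].Fc1ccccc1C[CH:1]=[O:7]>>[BH2:9][NH2:5].Fc1ccccc1C[CH2:1][OH:7]`

As drawn, from left to right, this step is a transfer of two hydrogens from an amine borane to a carbonyl group.

B9-H9 and H5-N5 break, H9-C1 and H5-O7 form, and C1-O7 drops to a single bond.

From the structures one would expect H9 to be hydridic and H5 to be protic. The aldehyde would offer an electrophilic C1 and a basic O7. The forecaster pictured both hydrogens moving in one cyclic arrangement. The forecaster argued that hydride and proton moving together would need no charge separation. The forecaster judged that the methylene spacer would insulate the carbonyl from the ring, and it thought the fluorine would act only weakly through induction. The forecaster reasoned that alkyl-type substitution would make C1 a little less electrophilic than an unsubstituted aldehyde carbon, and that the barrier should sit somewhat above that of a bare formyl group. The forecaster expected the change from aldehyde to alcohol to be strongly downhill. The forecaster reasoned that stripping two hydrogens from B9 and N5 would cost only a small amount, since the new boron-nitrogen double bond should partly compensate. The forecaster concluded that the net should be clearly exothermic.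

Convention for these notes: barriers are counted from the separated molecules; unless something else is named they are given in electronic energy, in the gas phase, at ωB97M-V/def2-TZVP//B3LYP-D3(BJ)/def2-SVP.

Now the saddle point itself. The calculation gives a 3.9 kcal/mol barrier in electronic energy above the separated molecules at ωB97M-V/def2-TZVP//B3LYP-D3(BJ)/def2-SVP in the gas phase. The blind forecast of 24.0 kcal/mol for the barrier in electronic energy above the separated molecules at ωB97M-V/def2-TZVP//B3LYP-D3(BJ)/def2-SVP in the gas phase lies 20.1 kcal/mol over the calculated value.

Next, walk through the corrections one at a time, beginning with zero-point energy. Going from electronic energy to electronic energy with zero-point energy at B3LYP-D3(BJ)/def2-SVP in the gas phase moves the barrier, counted from the separated molecules, by 0.1 kcal/mol, which counts as about the same. The figure to keep here is a 3.8 kcal/mol barrier in electronic energy with zero-point energy above the separated molecules at ωB97M-V/def2-TZVP//B3LYP-D3(BJ)/def2-SVP in the gas phase.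

On to the next correction. Going from electronic energy to enthalpy at B3LYP-D3(BJ)/def2-SVP in the gas phase lowers the barrier, counted from the separated molecules, by 1.2 kcal/mol. That entry in my notes is a 2.8 kcal/mol barrier in enthalpy above the separated molecules at ωB97M-V/def2-TZVP//B3LYP-D3(BJ)/def2-SVP in the gas phase.

Then comes free energy, with every vibration still harmonic. Going from electronic energy to free energy (harmonic, 1 atm) at B3LYP-D3(BJ)/def2-SVP in the gas phase raises the barrier, counted from the separated molecules, by 11.1 kcal/mol. The corresponding figure is a 15.0 kcal/mol barrier in free energy (harmonic, 1 atm) above the separated molecules at ωB97M-V/def2-TZVP//B3LYP-D3(BJ)/def2-SVP in the gas phase.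

The treatment of low modes after Grimme gives each vibration an entropy between that of a harmonic oscillator and that of a free rotor, closer to the rotor the softer the vibration, while zero-point energy and enthalpy stay harmonic. Going from electronic energy to free energy (low modes after Grimme, 1 atm) at B3LYP-D3(BJ)/def2-SVP in the gas phase raises the barrier, counted from the separated molecules, by 11.8 kcal/mol. In barrier terms this is a 15.8 kcal/mol barrier in free energy (low modes after Grimme, 1 atm) above the separated molecules at ωB97M-V/def2-TZVP//B3LYP-D3(BJ)/def2-SVP in the gas phase.

The last switch is the standard state. For the harmonic vibrations the calculation arrives at a 13.1 kcal/mol barrier in free energy (harmonic, 1 M) above the separated molecules at ωB97M-V/def2-TZVP//B3LYP-D3(BJ)/def2-SVP in the gas phase. The Grimme counterpart is a 13.9 kcal/mol barrier in free energy (low modes after Grimme, 1 M) above the separated molecules at ωB97M-V/def2-TZVP//B3LYP-D3(BJ)/def2-SVP in the gas phase.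

What remains is where the step leads. The calculation has a reaction energy in electronic energy between the minima at the two ends of the path at ωB97M-V/def2-TZVP//B3LYP-D3(BJ)/def2-SVP in the gas phase that comes to -19.7 kcal/mol. Beside it stands a reaction energy in electronic energy between the minima at the two ends of the path at B3LYP-D3(BJ)/def2-SVP in the gas phase that comes to -18.1 kcal/mol. The third entry is a reaction energy in electronic energy between the separate, relaxed molecules of the two sides at ωB97M-V/def2-TZVP//B3LYP-D3(BJ)/def2-SVP in the gas phase that comes to -23.6 kcal/mol. The blind forecast of -20.0 kcal/mol for the reaction energy in electronic energy between the separate, relaxed molecules of the two sides at ωB97M-V/def2-TZVP//B3LYP-D3(BJ)/def2-SVP in the gas phase lies 3.6 kcal/mol over the calculated value.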